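`COc1cccc([C:9](=O)[O:1]/[CH:3]=[CH:5]\[C:4](C)=[O:7])c1`

Student: How far does the barrier of this step differ from one level of theory to another?

Tutor: O7-C9 is the bond to form and O1-C9 the bond to break, in the reaction `COc1cccc([C:9](=O)[O:1]/[CH:3]=[CH:5]\[C:4](C)=[O:7])c1>>COc1cccc([C:9](=O)[O:7]/[C:4](C)=[CH:5]\[CH:3]=[O:1])c1`. Read it from left to right: O7-C9 forms and O1-C9 breaks, with C9, the carbonyl carbon of the ester group, passing from O1 to O7. In the chain between the two oxygens, C4-C5 rises to a double bond and C3-O1 rises to a double bond, while O7-C4 drops to a single bond and C5-C3 drops to a single bond. The step drawn here, read from left to right, is a 1,5-shift of an acyl group between the two oxygens of an enol ester of a 1,3-dicarbonyl compound.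

A barrier belongs to a level, and we begin with the one that produced the geometries. The saddle point and the minima on both sides were optimised at B3LYP-D3(BJ)/def2-SVP, and every other level below is a single point on those geometries. How high is the barrier there, and what is the reaction energy? The level is B3LYP-D3(BJ)/def2-SVP in the gas phase and the energies are given in electronic energy, unless something else is named; a barrier is counted from the reactant at its lowest located minimum. The calculation gives a 20.8 kcal/mol barrier in electronic energy above the reactant at its lowest located minimum at B3LYP-D3(BJ)/def2-SVP in the gas phase. Beside it stands a reaction energy in electronic energy between the separate, relaxed molecules of the two sides at B3LYP-D3(BJ)/def2-SVP in the gas phase that comes to 4.5 kcal/mol.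

What do the single points give? The opening single point has a 20.2 kcal/mol barrier in electronic energy above the reactant at its lowest located minimum at B3LYP-D3(BJ)/6-31G(d)//B3LYP-D3(BJ)/def2-SVP in the gas phase. It comes with a reaction energy in electronic energy between the separate, relaxed molecules of the two sides at B3LYP-D3(BJ)/6-31G(d)//B3LYP-D3(BJ)/def2-SVP in the gas phase that comes to 3.9 kcal/mol. In electronic energy in the gas phase, the change from B3LYP-D3(BJ)/def2-SVP to B3LYP-D3(BJ)/6-31G(d)//B3LYP-D3(BJ)/def2-SVP moves the barrier, counted from the reactant at its lowest located minimum, by 0.6 kcal/mol, which counts as about the same.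

Now take the next pair of single points, one after the other. Here we meet a 24.3 kcal/mol barrier in electronic energy above the reactant at its lowest located minimum at M06-2X/6-31G(d)//B3LYP-D3(BJ)/def2-SVP in the gas phase. With it comes a reaction energy in electronic energy between the separate, relaxed molecules of the two sides at M06-2X/6-31G(d)//B3LYP-D3(BJ)/def2-SVP in the gas phase that comes to 4.1 kcal/mol. In electronic energy in the gas phase, the change from B3LYP-D3(BJ)/def2-SVP to M06-2X/6-31G(d)//B3LYP-D3(BJ)/def2-SVP raises the barrier, counted from the reactant at its lowest located minimum, by 3.5 kcal/mol. Its partner has a 24.4 kcal/mol barrier in electronic energy above the reactant at its lowest located minimum at M06-2X/def2-TZVP//B3LYP-D3(BJ)/def2-SVP in the gas phase. Beside that stands a reaction energy in electronic energy between the separate, relaxed molecules of the two sides at M06-2X/def2-TZVP//B3LYP-D3(BJ)/def2-SVP in the gas phase that comes to 3.7 kcal/mol. In electronic energy in the gas phase, the change from B3LYP-D3(BJ)/def2-SVP to M06-2X/def2-TZVP//B3LYP-D3(BJ)/def2-SVP raises the barrier, counted from the reactant at its lowest located minimum, by 3.6 kcal/mol.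

The remaining pair of single points is again taken in turn. The opening one of these has a 23.3 kcal/mol barrier in electronic energy above the reactant at its lowest located minimum at ωB97X-D/def2-SVP//B3LYP-D3(BJ)/def2-SVP in the gas phase. It comes with a reaction energy in electronic energy between the separate, relaxed molecules of the two sides at ωB97X-D/def2-SVP//B3LYP-D3(BJ)/def2-SVP in the gas phase that comes to 4.4 kcal/mol. In electronic energy in the gas phase, the change from B3LYP-D3(BJ)/def2-SVP to ωB97X-D/def2-SVP//B3LYP-D3(BJ)/def2-SVP raises the barrier, counted from the reactant at its lowest located minimum, by 2.5 kcal/mol. Its partner has a 22.7 kcal/mol barrier in electronic energy above the reactant at its lowest located minimum at ωB97X-D/6-311+G(d,p)//B3LYP-D3(BJ)/def2-SVP in the gas phase. Beside that stands a reaction energy in electronic energy between the separate, relaxed molecules of the two sides at ωB97X-D/6-311+G(d,p)//B3LYP-D3(BJ)/def2-SVP in the gas phase that comes to 3.5 kcal/mol. In electronic energy in the gas phase, the change from B3LYP-D3(BJ)/def2-SVP to ωB97X-D/6-311+G(d,p)//B3LYP-D3(BJ)/def2-SVP raises the barrier, counted from the reactant at its lowest located minimum, by 1.9 kcal/mol.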